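How far along its path does the saddle point of this step lie, and where does that place it among the steps of its class?

As drawn in `N#C[C:2]1=[C:4](c2ccc(F)cc2)[C@@H:5]2O[C@H:3]1[CH:9]=[CH:8]2>>N#C[C:2]#[C:4]c1ccc(F)cc1.o1[cH:5][cH:8][cH:9][cH:3]1`, a cyano group sits on C2 and a para-fluorophenyl group on C4, the two carbons of the double bond C2-C4. Next to them stand C3 and C5, each of which carries one hydrogen and is bonded to the same oxygen atom. C8 and C9, next to C5 and C3 on the other side, carry hydrogen alone. The step drawn here, read from left to right, is a retro-Diels-Alder loss of an alkyne from a 7-oxanorbornadiene to a furan.

The reactant `N#C[C:2]1=[C:4](c2ccc(F)cc2)[C@H:5]2[CH:8]=[CH:9][C@@H:3]1O2` is bicyclic. Its six-membered carbon ring runs C2, C4, C5, C8, C9, C3 and back to C2. The oxygen atom is bonded to both C3 and C5 and closes two five-membered rings, one through C2 and C4, the other through C8 and C9. C5 therefore has four neighbours: C4, C8, the oxygen and a hydrogen. C3 likewise has C2, C9, the oxygen and a hydrogen.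

Two bonds break in this step, C5-C4 and C3-C2, and no bond forms as drawn. These two are the single bonds that tie the C2-C4 unit to the rest of the bicycle. C5-C4 breaks at the carbon that bears the para-fluorophenyl group, and C3-C2 breaks at the carbon that bears the cyano group. The remaining changes are changes of bond order. C2-C4 rises to a triple bond. C5-C8 rises to a double bond, and C9-C3 rises to a double bond as well. C8-C9 drops to a single bond. The oxygen keeps its bonds to C3 and C5 and ends as the ring oxygen of the product.

Two molecules leave the step. The alkyne `N#C[C:2]#[C:4]c1ccc(F)cc1` keeps the cyano group on C2 and the para-fluorophenyl group on C4, and the bonds within these two groups do not change. The furan `[cH:9]1[cH:8][cH:5]o[cH:3]1` holds C5, C8, C9, C3 and the oxygen in a five-membered ring, with hydrogen alone on its four carbons.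

At B3LYP-D3(BJ)/def2-SVP in the gas phase: electronic energies, counted from the minimum at the reactant end of the path; a bond's progress is the share made of its change in Wiberg bond order between the path's two ends. 33.1 kcal/mol is the barrier, +8.2 kcal/mol the reaction energy. The saddle point has C5-C4 at 2.07 Å (bond order 0.44) and C3-C2 at 2.25 Å (bond order 0.32). At the saddle point the two breaking bonds have come 60% of their way on the mean; its class, 198 steps computed alike, has a median of 60%, with eight of ten from 59% to 63%: this step lies at that median. Up to a reaction energy of +11.1 kcal/mol, their median, these steps make up the less uphill half, with saddle points at a median of 60%; the other half at 61%: within a point of each other: in this class the two halves do not part; this step is of the less uphill half. Its class beside two others computed alike, in the order of their median reaction energies; each gives that median and the median of how far the bonds have come at the saddle points: a 1,3-dipolar cycloaddition of a sulfine (a thiocarbonyl oxide) to an alkyne, 633 steps: -56.9 kcal/mol, 30%; a 1,3-dipolar cycloaddition of a diazo compound to an imine, 53 steps: -14.6 kcal/mol, 37%; this step's class, 198 steps: +11.1 kcal/mol, 60%. A next step of this step's class has 3 points to allow for around the class's median: eight of ten or more of its steps keep within that. At the more reliable ωB97M-V/def2-TZVP the median reaction energy for the 1,3-dipolar cycloaddition of a sulfine to an alkyne would be about -49 kcal/mol in place of -56.9 kcal/mol.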